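We begin at the reactant end of the path, with the two partners as drawn, and we write the whole step on the board: `Fc1ccccc1[C:9]#[N+:3][CH2-:5].FC(F)(F)[C:1]#[N:4]>>Fc1ccccc1[C:9]1=[N:3][CH2:5][N:4]=[C:1]1C(F)(F)F`. The step drawn here, read from left to right, is a 1,3-dipolar cycloaddition of a nitrile ylide to a cyano group.

Let us read the left side atom by atom. In `Fc1ccccc1[C:9]#[N+:3][CH2-:5]` the benzene ring carries a fluorine on one carbon, and the neighbouring ring carbon is bonded to C9. C9 is joined by a triple bond to N3, which bears the formal plus charge. N3 is joined by a single bond to C5, a methylene end with the formal minus charge. In `FC(F)(F)[C:1]#[N:4]` C1 carries the trifluoromethyl group and a triple bond to N4. As drawn, nothing links the two molecules.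

Now the right side, `Fc1ccccc1[C:9]1=[N:3][CH2:5][N:4]=[C:1]1C(F)(F)F`. The product holds a five-membered ring. Walking round it we meet C9, N3, C5, N4 and C1, and then we are back at C9. Two bonds form: C9-C1 and C5-N4. The atoms C1 and N4, triple-bonded on the left, stand double-bonded on the right. The same holds as drawn for C9 and N3. The drawing names the bonds and leaves the energies open.

We need two conventions at this point. Here the level is B3LYP-D3(BJ)/def2-SVP in the gas phase, energies are told in electronic energy and a barrier is measured from the complex of the two partners, save where something else is named. Bond orders are Wiberg bond orders in the IAO basis.

Our eyes go to two pairs of atoms, C9 with C1 and C5 with N4. In the calculation, 1% into the stretch of the path in which the bonds change, the electronic energy at B3LYP-D3(BJ)/def2-SVP in the gas phase stands at 0.9 kcal/mol above the complex of the two partners; C9-C1 is 2.52 Å long (bond order 0.12), C5-N4 is 2.84 Å long (0.06). Along the whole way, the path runs in one stage.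

How high does the path climb? The calculation finds a barrier that comes to 2.2 kcal/mol in electronic energy above the complex of the two partners at B3LYP-D3(BJ)/def2-SVP in the gas phase. Beside it we set a barrier that comes to 3.4 kcal/mol in electronic energy above the complex of the two partners at ωB97M-V/def2-TZVP//B3LYP-D3(BJ)/def2-SVP in the gas phase.

Where does the transition state lie? The two forming bonds have made 18% of their change in bond order at the transition state, on average: by that measure (under 40% early, over 60% late) it is early; where it lies on the way, in per cent of the stretch, is another measure. And where does it lie on the way, in per cent of the stretch? 30% of the stretch of the path in which the bonds change lies before the transition state.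

We go to that point and look again at C9 with C1 and C5 with N4. 30% into the stretch of the path in which the bonds change, the electronic energy at B3LYP-D3(BJ)/def2-SVP in the gas phase stands at 2.2 kcal/mol above the complex of the two partners; C9-C1 is 2.24 Å long (bond order 0.27), C5-N4 is 2.52 Å long (0.17). The point at 30% of that stretch is not the path's end: its energy stands 62.8 kcal/mol above the minimum at the product end of the path. The calculation gives a reaction energy that comes to -60.6 kcal/mol in electronic energy between the minima at the two ends of the path at B3LYP-D3(BJ)/def2-SVP in the gas phase.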